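Take the bonds that have to change, and read them off the reaction as drawn: `N#Cc1ccc([C@H:8]2[CH2:9][C:3](C(F)(F)F)=[N:1]2)cc1>>N#Cc1ccc(/[CH:8]=[N:1]/[C:3](C(F)(F)F)=[CH2:9])cc1`. C9-C8 breaks. That is the one bond drawn as lost, and no new pair of atoms gets joined. What happens to the others? Look at the left side. The ring there has four atoms. Going round it, you meet N1, C3, C9 and C8. C3 carries the trifluoromethyl group, and C8 carries the benzene ring with its cyano group at the opposite corner. N1 and C3 share a double bond. Now look at the right side, where an open chain runs from C8 through N1 and C3 to C9. C3-N1 drops to a single bond. C9-C3 rises to a double bond. N1-C8 rises to a double bond. C8 keeps its hydrogen, and C9 keeps its two hydrogens.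

The step drawn here, read from left to right, is a four-electron ring opening of a 1-azetine.

What does this change cost? How high is the saddle point, where do you start counting, and does the answer depend on the level? Keep those questions open until you have a number. Any energy needs a convention: the level is ωB97M-V/def2-TZVP//B3LYP-D3(BJ)/def2-SVP in the gas phase and the energies are given in electronic energy, unless something else is named; a barrier is counted from the reactant at its lowest located minimum.

How high, then? The opening of this ring has a barrier in electronic energy above the reactant at its lowest located minimum at ωB97M-V/def2-TZVP//B3LYP-D3(BJ)/def2-SVP in the gas phase that comes to 30.9 kcal/mol.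

Now the zero. The path offers a second place to start, the minimum at its reactant end. From that point, the same saddle point has a barrier in electronic energy above the minimum at the reactant end of the path at ωB97M-V/def2-TZVP//B3LYP-D3(BJ)/def2-SVP in the gas phase that comes to 30.8 kcal/mol.

Next, the level of theory. Keep the geometries and change the method for the energy: what do you get? The barrier in electronic energy above the reactant at its lowest located minimum in the gas phase, always with the saddle point and the minima on both sides as optimised at B3LYP-D3(BJ)/def2-SVP, comes to 26.5 kcal/mol at B3LYP-D3(BJ)/def2-SVP, 25.5 kcal/mol at B3LYP-D3(BJ)/def2-TZVP, 29.9 kcal/mol at PBE0-D3(BJ)/def2-SVP and 30.9 kcal/mol at ωB97M-V/def2-TZVP. Two of these can be held against the level that produced the geometries. In electronic energy in the gas phase, the change from B3LYP-D3(BJ)/def2-SVP to B3LYP-D3(BJ)/def2-TZVP//B3LYP-D3(BJ)/def2-SVP moves the barrier, counted from the reactant at its lowest located minimum, by 1.0 kcal/mol, which counts as about the same. And the other one? In electronic energy in the gas phase, the change from B3LYP-D3(BJ)/def2-SVP to PBE0-D3(BJ)/def2-SVP//B3LYP-D3(BJ)/def2-SVP raises the barrier, counted from the reactant at its lowest located minimum, by 3.4 kcal/mol.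

Where does the step lead? The calculation finds a reaction energy in electronic energy between the minima at the two ends of the path at ωB97M-V/def2-TZVP//B3LYP-D3(BJ)/def2-SVP in the gas phase that comes to -8.0 kcal/mol. The step shows a reaction energy in electronic energy between the minima at the two ends of the path at B3LYP-D3(BJ)/def2-SVP in the gas phase that comes to -13.7 kcal/mol.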